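Bonds to track in `O=[c:4]1[o:9][c:1](-c2cccc(-c3cccnc3)c2)[n:7][s:3]1>>O=[C:4]=[O:9].c1cncc(-c2cccc([C:1]#[N+:7][S-:3])c2)c1`: C1-O9 and S3-C4 break, and no new bond forms as drawn. The ring on the left has five atoms, in the order C1, N7, S3, C4, O9, closing back on C1. C4 carries the exocyclic oxygen and C1 carries the aryl group, which is drawn unchanged on the right. Cutting the two ring bonds leaves two fragments: C4 with both of its oxygens, and the chain of C1, N7 and S3 with the aryl group still on C1. C4-O9 rises to a double bond. C1-N7 is drawn as a triple bond on the right, with the plus charge on N7 and the minus charge on S3. The step drawn here, read from left to right, is a loss of carbon dioxide from a 1,3,4-oxathiazol-2-one to a nitrile sulfide.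

The saddle point and the minima on both sides were optimised at B3LYP-D3(BJ)/def2-SVP, and each other level in these notes is a single point on those geometries. Questions to keep open: how high is the saddle point above the reactant? How far does that number differ from level to level? And what does each level give for the energy between the two sides? Convention for everything below: the level is B3LYP-D3(BJ)/def2-SVP in the gas phase and the energies are given in electronic energy, unless something else is named; a barrier is counted from the reactant at its lowest located minimum.

Barrier first. In the calculation, the geometry's own level has a 34.2 kcal/mol barrier in electronic energy above the reactant at its lowest located minimum at B3LYP-D3(BJ)/def2-SVP in the gas phase. The first single point yields a 34.8 kcal/mol barrier in electronic energy above the reactant at its lowest located minimum at B3LYP/6-31G(d)//B3LYP-D3(BJ)/def2-SVP in the gas phase. The next single point, on the same basis set, returns a 34.6 kcal/mol barrier in electronic energy above the reactant at its lowest located minimum at B3LYP-D3(BJ)/6-31G(d)//B3LYP-D3(BJ)/def2-SVP in the gas phase. A change of basis set then brings a 33.6 kcal/mol barrier in electronic energy above the reactant at its lowest located minimum at B3LYP-D3(BJ)/def2-TZVP//B3LYP-D3(BJ)/def2-SVP in the gas phase. On that basis set, a change of functional brings a 41.3 kcal/mol barrier in electronic energy above the reactant at its lowest located minimum at ωB97X-D/def2-TZVP//B3LYP-D3(BJ)/def2-SVP in the gas phase.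

Now the two sides of the step, in the same order of levels. The geometry's own level has a reaction energy in electronic energy between the separate, relaxed molecules of the two sides at B3LYP-D3(BJ)/def2-SVP in the gas phase that comes to 14.8 kcal/mol. The first single point yields a reaction energy in electronic energy between the separate, relaxed molecules of the two sides at B3LYP/6-31G(d)//B3LYP-D3(BJ)/def2-SVP in the gas phase that comes to 10.5 kcal/mol. The next one, on the same basis set, returns a reaction energy in electronic energy between the separate, relaxed molecules of the two sides at B3LYP-D3(BJ)/6-31G(d)//B3LYP-D3(BJ)/def2-SVP in the gas phase that comes to 15.4 kcal/mol. The change of basis set brings a reaction energy in electronic energy between the separate, relaxed molecules of the two sides at B3LYP-D3(BJ)/def2-TZVP//B3LYP-D3(BJ)/def2-SVP in the gas phase that comes to 11.8 kcal/mol. The change of functional brings a reaction energy in electronic energy between the separate, relaxed molecules of the two sides at ωB97X-D/def2-TZVP//B3LYP-D3(BJ)/def2-SVP in the gas phase that comes to 17.1 kcal/mol.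

Back to the saddle point, for the shifts against the geometry's own level, one single point at a time. Going from B3LYP-D3(BJ)/def2-SVP to B3LYP/6-31G(d)//B3LYP-D3(BJ)/def2-SVP, in electronic energy in the gas phase, moves the barrier, counted from the reactant at its lowest located minimum, by 0.6 kcal/mol, which counts as about the same. For the next single point, going from B3LYP-D3(BJ)/def2-SVP to B3LYP-D3(BJ)/6-31G(d)//B3LYP-D3(BJ)/def2-SVP, in electronic energy in the gas phase, moves the barrier, counted from the reactant at its lowest located minimum, by 0.4 kcal/mol, which counts as about the same. With the change of basis set, going from B3LYP-D3(BJ)/def2-SVP to B3LYP-D3(BJ)/def2-TZVP//B3LYP-D3(BJ)/def2-SVP, in electronic energy in the gas phase, moves the barrier, counted from the reactant at its lowest located minimum, by 0.6 kcal/mol, which counts as about the same. With the change of functional, going from B3LYP-D3(BJ)/def2-SVP to ωB97X-D/def2-TZVP//B3LYP-D3(BJ)/def2-SVP, in electronic energy in the gas phase, raises the barrier, counted from the reactant at its lowest located minimum, by 7.1 kcal/mol.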